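In `Fc1ccccc1[C@:1]12O[C@H:9]([CH:4]=[CH:2]1)[C:5](C(F)(F)F)=[C:7]2C(F)(F)F>>Fc1ccccc1-[c:1]1o[cH:9][cH:4][cH:2]1.FC(F)(F)[C:5]#[C:7]C(F)(F)F` the bonds to break are C1-C7 and C9-C5, and no bond forms between atoms that were unbonded. The step drawn here, read from left to right, is a retro-Diels-Alder loss of an alkyne from a 7-oxanorbornadiene to a furan.

The reactant, `Fc1ccccc1[C@@:1]12[CH:2]=[CH:4][C@@H:9](O1)[C:5](C(F)(F)F)=[C:7]2C(F)(F)F`, is a bridged bicycle. Its six-membered carbon ring runs C1, C2, C4, C9, C5, C7, and a ring oxygen spans that ring, bonded to both C1 and C9. These two carbons are the bridgeheads. C1 carries the aryl group, a benzene ring with fluorine on the carbon next to the point of attachment, and C9 carries one hydrogen. The bicycle holds two carbon-carbon double bonds. One joins C2 and C4, and each of these atoms bears one hydrogen. The other joins C5 and C7, and each of these atoms bears a trifluoromethyl group and no hydrogen. C1-C7 and C9-C5 are the two single bonds that tie this substituted double bond to the bridgeheads.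

As C1-C7 and C9-C5 break, the pair C5 and C7 leaves as one molecule. C5-C7 rises to a triple bond. In the part left behind, C2-C4 drops to a single bond, while C1-C2 and C4-C9 each rise to a double bond. The oxygen keeps its bonds to C1 and C9. What is new in `Fc1ccccc1-c1ccco1` is the five-membered ring of oxygen and four carbons with two double bonds, the aryl group standing on the carbon next to oxygen. What is new in `FC(F)(F)C#CC(F)(F)F` is the triple bond, with a trifluoromethyl group on each end.

Both barriers are electronic energies in the gas phase, counted from the reactant at its lowest located minimum, on geometries from B3LYP-D3(BJ)/def2-SVP. Between B3LYP/def2-SVP and B3LYP-D3(BJ)/def2-SVP this step's barrier moves by +0.5 kcal/mol: from 27.6 kcal/mol to 28.1 kcal/mol. The class's own record, 153 steps computed alike: a median move of -0.1 kcal/mol, eight of ten from -0.5 kcal/mol to +0.7 kcal/mol: this step lies inside that span. The class's median move, -0.1 kcal/mol, is small: what counts on a next step of this class computed alike is the allowance: the barrier at B3LYP/def2-SVP with the median added came within 0.8 kcal/mol of the barrier at B3LYP-D3(BJ)/def2-SVP in eight of ten or more of these steps. For this step too the sum came within the allowance: 27.5 kcal/mol, 0.6 kcal/mol from its barrier at B3LYP-D3(BJ)/def2-SVP. B3LYP-D3(BJ)/def2-SVP puts this step's barrier too low: on the same geometries ωB97M-V/def2-TZVP gives 35.2 kcal/mol.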